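What happens, bond by bond, when these two molecules react?

Let us take it slowly, beginning at the reactant end of the path, where every bond stands as drawn: `C[CH:3]=[N+:1]=[N-:4].CC[C:9](C)=[S:8]>>CC[C@:9]1(C)[N:4]=[N:1][C@H:3](C)[S:8]1`.

On the left stand two molecules. One is a chain of three atoms, C3, N1 and N4, joined by double bonds. C3 also carries a methyl group and a hydrogen, N1 bears the formal positive charge and N4 the formal negative charge. The other has a double bond between C9 and S8, and C9 also carries a methyl group and an ethyl group. C3 and S8 have no bond between them on the left, and neither have N4 and C9.

On the right stands one molecule with a ring of five atoms: one sulfur, two nitrogens and two carbons. Walking round that ring you pass C9, N4, N1, C3 and S8, and then come back to C9. On the right, S8 is bonded to both C3 and C9, and N4 to both N1 and C9. C3 keeps its methyl group and its hydrogen, C9 its methyl and ethyl groups. The right side carries no formal charge.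

As drawn, from left to right, this step is a 1,3-dipolar cycloaddition of a diazo compound to a thiocarbonyl group.

Lay the two sides next to each other and the changes can be read off. Two bonds form, C3-S8 and N4-C9, and these are the links between the partners. S8-C9 drops to a single bond. C3-N1 drops to a single bond.

We need two conventions for the walk along the path. Energies are given in electronic energy at B3LYP-D3(BJ)/def2-SVP in the gas phase, unless something else is named, and a barrier is counted from the complex of the two partners. Bond orders are Wiberg bond orders in the IAO basis.

Start with the two bonds to come, C3-S8 and N4-C9. 24% into the stretch of the path in which the bonds change, the electronic energy at B3LYP-D3(BJ)/def2-SVP in the gas phase stands at 4.3 kcal/mol above the complex of the two partners; C3-S8 is 2.68 Å long (bond order 0.15), N4-C9 is 2.44 Å long (0.16).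

Where does the transition state lie? The transition state comes at 40% of the stretch of the path in which the bonds change. The calculation puts its height at a barrier of 5.6 kcal/mol in electronic energy above the complex of the two partners at B3LYP-D3(BJ)/def2-SVP in the gas phase. Beside it stands a barrier of 6.8 kcal/mol in electronic energy above the complex of the two partners at ωB97M-V/def2-TZVP//B3LYP-D3(BJ)/def2-SVP in the gas phase.

Which of the two new bonds has come further at that point? C3-S8 and N4-C9 are about equally far along at the transition state. And how far have they come in terms of bond order? The two forming bonds have made 28% of their change in bond order at the transition state, on average: by that measure (under 40% early, over 60% late) it is early; where it lies on the way, in per cent of the stretch, is another measure.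

Now take the whole path: do C3-S8 and N4-C9 change together or one after the other? Along the path C3-S8 and N4-C9 change together. The path runs in one stage. C3-S8 is half changed at 54% of the stretch of the path in which the bonds change, and N4-C9 is half changed at 57% of that stretch.

Return now to C3-S8 and N4-C9. 98% into the stretch of the path in which the bonds change, the electronic energy at B3LYP-D3(BJ)/def2-SVP in the gas phase stands at 22.4 kcal/mol below the complex of the two partners; C3-S8 is 1.95 Å long (bond order 0.91), N4-C9 is 1.57 Å long (0.91). At 98% of that stretch the path is not yet at its end: the energy there lies 4.3 kcal/mol above the minimum at the product end of the path. The calculation gives a reaction energy in electronic energy between the minima at the two ends of the path at B3LYP-D3(BJ)/def2-SVP in the gas phase that comes to -26.7 kcal/mol. This step's reaction energy is better taken from ωB97M-V/def2-TZVP, which on the same geometries gives -34.5 kcal/mol.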